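`Fc1c(F)c(F)c([C:7]#[N+:4][S-:2])c(F)c1F.CS[C:8]#[C:6]C>>CS[c:8]1[c:7](-c2c(F)c(F)c(F)c(F)c2F)[n:4][s:2][c:6]1C`

`Fc1ccccc1[C:7]#[N+:4][S-:2].CS[C:8]#[C:6]C>>CS[c:8]1[c:7](-c2ccccc2F)[n:4][s:2][c:6]1C`

The two reactions shown share their class: either one, taken from left to right as drawn, is a 1,3-dipolar cycloaddition of a nitrile sulfide to an alkyne.

The pentafluorophenyl member and the 2-fluorophenyl member share one alkyne on the left-hand side: C8 and C6 are joined by a triple bond, C8 carries a methylsulfanyl group and C6 a methyl group. The other molecule on the left-hand side of each member is a nitrile sulfide, the chain of C7, N4 and S2, with a triple bond C7-N4, a positive formal charge on N4 and a negative formal charge on S2. The right-hand side of each reaction is a single molecule built on a five-membered ring of S2, N4, C7, C8 and C6. This molecule has two bonds that the left-hand side has not: C7-C8 forms, and S2-C6 forms. C7-N4 and C8-C6, each a triple bond on the left-hand side, are bonds of the ring on the right-hand side, and the formal charges on N4 and S2 are gone. Every pair of atoms bonded on the left-hand side is still bonded on the right-hand side. The one group that is changed is the aryl group on C7. In the pentafluorophenyl member it is a phenyl ring with fluorine on all five free positions; in the 2-fluorophenyl member it is a phenyl ring with a single fluorine, on a ring carbon next to the one bonded to C7. On both sides of each reaction this group sits directly on C7, an atom of the new bond C7-C8, and its fluorine atoms stand further off.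

Reaction energies are ranked with their signs, the more negative being the lower, and not ranked at 1.0 kcal/mol or less apart; structures are not part of the comparison: reactants and products are those optimised at B3LYP-D3(BJ)/def2-SVP for both levels; what is compared throughout is the electronic reaction energy in the gas phase; one definition serves both members: right-hand side less left-hand side, taken between the separate, relaxed molecules of the two sides.

The pentafluorophenyl member has a reaction energy of -68.5 kcal/mol at B3LYP/def2-SVP, the 2-fluorophenyl member one of -66.0 kcal/mol; the two differ by 2.5 kcal/mol, with the pentafluorophenyl member the lower.

The pentafluorophenyl member's reaction energy at B3LYP-D3(BJ)/def2-SVP amounts to -80.2 kcal/mol, the 2-fluorophenyl member's to -77.7 kcal/mol; the two differ by 2.5 kcal/mol, with the pentafluorophenyl member the lower.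

Run the 2-fluorophenyl member's reaction forwards and the pentafluorophenyl member's backwards, on paper: the energy of that exchange is the 2-fluorophenyl member's reaction energy less the pentafluorophenyl member's.

Putting B3LYP-D3(BJ)/def2-SVP in place of B3LYP/def2-SVP shifts the pentafluorophenyl member's reaction energy by -11.7 kcal/mol and the 2-fluorophenyl member's by -11.7 kcal/mol; the difference is +2.5 kcal/mol both times: unchanged to the tenth.

For 363 pairs from 281 reactions of the class, this change of level shifts a reaction energy by 8.2 kcal/mol and the difference within a pair by 0.3 kcal/mol, median sizes; in eight pairs out of ten the difference changes by at most 0.9 kcal/mol; a lower member can be named at B3LYP/def2-SVP in 216 pairs: at B3LYP-D3(BJ)/def2-SVP the same member is lower in 176, the other in none, and the call is too close in 40; this pair was itself counted.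

Given a further pair from this class, take the difference at B3LYP-D3(BJ)/def2-SVP to be its value at B3LYP/def2-SVP: within 0.9 kcal/mol of that value eight times out of ten; of the 216 ranked pairs the ranking survives in 176; single reaction energies are shifted at least twice as much, 8.2 kcal/mol against 0.3 kcal/mol in the median; whether either level is right in itself, these counts do not say.

In this pair the difference is the same to the tenth at both settings, within the rule's 0.9 kcal/mol; the pentafluorophenyl member stays the lower member, at B3LYP/def2-SVP and at B3LYP-D3(BJ)/def2-SVP.

How often such an estimate holds was counted on some computed cases of the class; for further cases it may hold less often.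

With the geometries unchanged, a better level, ωB97M-V/def2-TZVP, gives reaction energies of -88.9 kcal/mol for the pentafluorophenyl member and -85.1 kcal/mol for the 2-fluorophenyl member.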